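`O=[C:4]=[CH2:5].N#C[C:8]#[CH:2]>>N#C[C:8]1=[CH:2][CH2:5][C:4]1=O`

`O=[C:4]=[CH2:5].C[Si](C)(C)[C:8]#[CH:2]>>C[Si](C)(C)[C:8]1=[CH:2][CH2:5][C:4]1=O`

As drawn, from left to right, either reaction is a [2+2] cycloaddition of a ketene with an alkyne to a cyclobutenone.

The single change between the two structures is one group on the alkyne: a cyano group in the cyano member, a trimethylsilyl group in the trimethylsilyl member. The other partner is ketene in both, with its carbonyl carbon C4 and its methylene end C5. The alkyne carbon C2 bears a hydrogen atom in both members. Two carbon-carbon bonds form in each reaction: C5-C2 joins the methylene end of the ketene to the hydrogen-bearing alkyne carbon, and C4-C8 joins the carbonyl carbon to the substituted alkyne carbon. C5-C4 drops to a single bond, the triple bond C8-C2 drops to a double bond, and no bond breaks outright. The changed group sits on C8, directly on an atom that gains a bond. Each product is a cyclobutenone, a four-membered ring of C4, C8, C2 and C5, with its carbonyl at C4 and its ring double bond at C8-C2.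

For either member a barrier is the height above the separated molecules; electronic energy and the level B3LYP-D3(BJ)/def2-SVP apply to every barrier here; which barrier is the lower is said only for gaps over 1.0 kcal/mol; both media use one set of geometries, optimised in the gas phase. The cyano member comes to a barrier of 30.6 kcal/mol in the gas phase, the trimethylsilyl member to one of 23.5 kcal/mol, a gap of 7.1 kcal/mol with the trimethylsilyl member as the lower. In a conductor-like polarizable continuum model of toluene, the cyano member has a barrier of 30.5 kcal/mol and the trimethylsilyl member one of 23.0 kcal/mol: the trimethylsilyl member has the lower barrier, by 7.5 kcal/mol. The change from the gas phase to the conductor-like model of toluene moves the cyano member's barrier by -0.1 kcal/mol and the trimethylsilyl member's by -0.5 kcal/mol; the gap, the trimethylsilyl member's barrier less the cyano member's, goes from -7.1 kcal/mol to -7.5 kcal/mol: a move of 0.4 kcal/mol. With 71 pairs of 65 reactions of this class counted, by size, the median move is 0.8 kcal/mol for a barrier and 0.3 kcal/mol for a gap, and eight gaps of ten move by 0.8 kcal/mol or less; the order that is called in the gas phase, in 60 pairs, stands in the conductor-like model of toluene in 58, is turned round in none and is too close to call in 2; the class's count takes in this pair too. For a further pair of this class, the gap in the conductor-like model of toluene is estimated as the gap in the gas phase, plus or minus 0.8 kcal/mol in eight cases of ten; a barrier by itself moves by 0.8 kcal/mol in the median, at least twice as far as a gap (0.3 kcal/mol); what is counted is what the change of medium does to a pair's gap, not the error of the continuum model. Worked on this pair: a move of 0.4 kcal/mol, within the allowance of 0.8 kcal/mol; the order of the two holds, with the trimethylsilyl member the lower in the gas phase as in the conductor-like model of toluene.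

How often such an estimate holds was counted on some computed cases of the class; for further cases it may hold less often.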